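The fluoro member is `O=[C:2]=[CH:3]F.C1COC(C[CH:9]=[O:8])O1>>O=[C:2]1[C@H:3](F)[C@@H:9](CC2OCCO2)[O:8]1`, and the methyl member is `C[CH:3]=[C:2]=O.C1COC(C[CH:9]=[O:8])O1>>C[C@@H:3]1[C:2](=O)[O:8][C@H:9]1CC1OCCO1`. One class holds both reactions shown: taken from left to right as drawn, either one is a [2+2] cycloaddition of a ketene with a carbonyl compound to a beta-lactone.

The carbonyl partner is the same in both reactions: an aldehyde whose carbon C9, double-bonded to O8, carries a methylene link to a five-membered ring of two oxygen atoms and three carbon atoms. Beside it on the left-hand side of each member stands a ketene, in which C3 is double-bonded to C2 and C2 is double-bonded to its own oxygen atom. The right-hand side of each member is a single molecule built around a four-membered ring of C2, C3, C9 and O8. Two bonds form in both reactions: C3-C9 and C2-O8. C3-C2 drops to a single bond, and C9-O8 drops to a single bond. The one group that is changed is the substituent on C3: a fluorine atom in the fluoro member, a methyl group in the methyl member. On both sides of each reaction this group stands directly on C3, an atom whose bonds change. In the ring of the right-hand side, C3 lies between C2 and C9.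

The reaction energies compared are electronic ones, from the single level B3LYP-D3(BJ)/def2-SVP; the structures of reactants and products were optimised once, in the gas phase, and both media use them; reaction energies are ranked with their signs, the more negative being the lower, and not ranked at 1.0 kcal/mol or less apart; either member's reaction energy is a difference between the separate, relaxed molecules of the two sides: right-hand side less left-hand side. For the reaction energy in the gas phase the calculation returns -48.0 kcal/mol for the fluoro member and -35.5 kcal/mol for the methyl member: a difference of 12.5 kcal/mol, and the fluoro member lies lower. The reaction energies in a conductor-like polarizable continuum model of acetonitrile are -47.2 kcal/mol (the fluoro member) and -35.1 kcal/mol (the methyl member): a difference of 12.1 kcal/mol, and the fluoro member lies lower. On paper, the methyl member's reaction forwards and the fluoro member's backwards add up to an exchange, whose energy is the methyl member's reaction energy less the fluoro member's. On going from the gas phase to the conductor-like model of acetonitrile the reaction energy of the fluoro member shifts by +0.8 kcal/mol, the one of the methyl member by +0.4 kcal/mol; the difference reads +12.5 kcal/mol in the gas phase and +12.1 kcal/mol in the conductor-like model of acetonitrile and so changes by 0.4 kcal/mol. Within the class (461 counted pairs from 357 reactions), a pair's difference changes by a median of 0.3 kcal/mol, against 0.5 kcal/mol for a reaction energy alone, both as sizes; in eight pairs out of ten the change is 0.8 kcal/mol or less; a lower member is named in the gas phase in 393 pairs; in the conductor-like model of acetonitrile that member stays lower in 383, gives way in none, and the call is too close in 10; this pair is part of that count. On a further pair from this class, take the difference in the conductor-like model of acetonitrile to be its value in the gas phase: within 0.8 kcal/mol of that value eight times out of ten; the ranking is kept in 383 of 393 ranked pairs; single reaction energies are shifted more, but less than twice as much: 0.5 kcal/mol against 0.3 kcal/mol in the median; what is measured is the change of medium, not the error of the continuum model. In this pair the difference changes by 0.4 kcal/mol, within the rule's 0.8 kcal/mol; the fluoro member stays the lower member, in the gas phase and in the conductor-like model of acetonitrile.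

How often such an estimate holds was counted on some computed cases of the class; for further cases it may hold less often.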